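Bonds to make and break in `Fc1ccccc1[C:4]1=[CH:5][C@H:7]2O[C@@H:6]1[CH:9]=[CH:2]2>>Fc1ccccc1[C:4]#[CH:5].o1[cH:7][cH:2][cH:9][cH:6]1`: C7-C5 and C6-C4 break, and every other change is a change in the order of a bond that stays. The step drawn here, read from left to right, is a retro-Diels-Alder loss of an alkyne from a 7-oxanorbornadiene to a furan.

Reactant first. C6 and C7 are the two bridgehead carbons, each bearing one hydrogen, and three bridges join them. The one-atom bridge is the oxygen, bonded to both C6 and C7. One two-carbon bridge is C4 and C5, double-bonded to each other, with C4 on C6 and C5 on C7. The other two-carbon bridge is C2 and C9, also double-bonded to each other, with C2 on C7 and C9 on C6. As drawn, that makes a six-membered carbon ring through C4, C5, C7, C2, C9 and C6, plus two five-membered rings that share the oxygen, one through C4 and C5, the other through C2 and C9.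

Substituents: C4 carries a fluorophenyl group, with the fluorine on the ring carbon next to the one bonded to C4. C5, C2 and C9 bear one hydrogen each.

The two bonds that break, C7-C5 and C6-C4, are the ones tying the C4 and C5 bridge to the bridgeheads, one at each end. C7-C2 rises to a double bond, C9-C6 rises to a double bond, C2-C9 drops to a single bond, and C4-C5 rises to a triple bond. The oxygen stays bonded to C6 and C7, all five hydrogens on the bicycle stay on their carbons, and the fluorophenyl group stays on C4.

What is new: a five-membered furan ring made of the oxygen, C7, C2, C9 and C6, and a separate terminal alkyne, whose C4 bears the fluorophenyl group and whose C5 bears one hydrogen.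

Both barriers count from the reactant at its lowest located minimum, at B3LYP-D3(BJ)/def2-SVP, with geometries and harmonic frequencies of that level, as an ideal gas at 298.15 K and 1 atm; in this class one molecule passes through the saddle point. From electronic to Gibbs free energy a barrier adds three changes: zero-point energy, thermal enthalpy, and entropy times minus the temperature. This reaction's barrier: 35.3 kcal/mol in electronic energy, 31.3 kcal/mol in free energy; the correction is -4.0 kcal/mol. One molecule keeps its translation and nearly all its rotation: the entropy term alone comes to -1.8 kcal/mol. Over 196 counted reactions of the class: a median of -3.8 kcal/mol, -4.4 kcal/mol to -3.0 kcal/mol for four in five; here it lies inside that range. Among these reactions a correction of -3.8 kcal/mol brought the electronic barrier to the one in free energy, within a margin of 0.8 kcal/mol, in at least four cases in five. For this reaction the median correction gives 31.5 kcal/mol, the computed barrier 31.3 kcal/mol: a gap of 0.2 kcal/mol, inside the margin.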